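What barrier does the calculation give for the step `C/[N:5]=[CH:4]/[N-:8][N+:2]#[C:1]C1CCC1>>C[n:5]1[cH:4][n:8][n:2][c:1]1C1CCC1`, and what does that barrier say for a next step of its class? The methyl group sits on N5 and the cyclobutyl group sits on C1, the two atoms that must join, while C4 bears one hydrogen. As drawn, from left to right, this step is a ring closure of an N-imidoyl nitrile imine to a 4H-1,2,4-triazole. The reactant holds an open chain of five atoms, running C1, N2, N8, C4, N5. C1 is triply bonded to N2, which carries the formal positive charge; N8 carries the formal negative charge and is singly bonded to N2 and to C4; C4 is doubly bonded to N5. The ends of this chain meet as the C1-N5 bond forms. The C1-N2 bond drops to a double bond. The C4-N5 bond drops to a single bond. The N8-C4 bond rises to a double bond. The product is an uncharged five-membered ring, in which N5 now bears its methyl group, C4 and C1, and C1 bears its cyclobutyl group, N2 and N5. On geometries from B3LYP-D3(BJ)/def2-SVP throughout: electronic energies in the gas phase, with barriers from the reactant at its lowest located minimum. This step's barrier reads 6.4 kcal/mol at B3LYP-D3(BJ)/def2-SVP and 5.0 kcal/mol at ωB97M-V/def2-TZVP, a move by -1.4 kcal/mol. For that change the class's median is -1.1 kcal/mol over 65 steps computed alike; eight of ten lie between -1.8 kcal/mol and -0.8 kcal/mol; this step lies inside that span. The barrier at B3LYP-D3(BJ)/def2-SVP with the class's median added came within 0.7 kcal/mol of the barrier at ωB97M-V/def2-TZVP in eight of ten or more of these steps: allow for as much on a next step of the class. Left as they are, this step's two barriers are 1.4 kcal/mol apart; the sum with the median is 5.3 kcal/mol, 0.3 kcal/mol the distance left: within the allowance. This step is not among the 65 steps counted.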